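We begin with what the forecaster could see: the structures, the bonds that change, the level and the medium. It could see no number from the calculation. On the board we write the step: `S1C(Cc2n3cc(-c4ccc(Br)cc4)nc3sc2)=NN[C@H]1[N:3](CCC[CH2:4][Br:6])CC>>c1c(ccc(-c2cn3c(CC4=NN[C@H](S4)[N+:3]4([CH2:4]CCC4)CC)csc3n2)c1)Br.[Br-:6]`. In kind, the step is a cyclisation in which an amine displaces bromide from its own chain. N3 carries an ethyl group, a ring carbon and a four-carbon chain that includes C4, and C4 carries Br6. N3-C4 forms and C4-Br6 breaks. The product holds a new five-membered ring with a positive nitrogen, beside a bromide ion.

The forecaster reasoned that a neutral molecule forming an ion pair in the gas phase would have nothing around it to support the charges. It expected a substantial cost from this and a late transition state. It expected C4-Br6 to stretch far before N3-C4 became short. The forecaster judged bromide a good leaving group and C4 an open primary carbon. The forecaster argued that closing a ring would avoid most of the entropy cost of joining two molecules. Freezing the chain should still cost some free energy, and the tether should bend the line of attack a little. The forecaster thought that sulfur and nitrogen on the neighbouring ring carbon would make N3 a weaker nucleophile than a simple trialkylamine. Bromide might gain some help from the nearby ring hydrogen on nitrogen, and the large heteroaromatic system might help a little too.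

Now we turn to the calculation. The origin of energies and geometries is the neural network potential OrbMol v2. Gas-phase free energy (low modes treated after Grimme, 1 atm and 298 K) is meant, measured from the reactant-side minimum.

We write down a C4-Br6 distance of 1.95 Å in the path's first minimum. Beside it goes a C4-Br6 distance of 2.56 Å in the transition structure; the forecast of 2.58 Å for C4-Br6 is 0.02 Å longer than the calculated value. For the bond that forms, we note N3-C4 at 1.99 Å in the transition state; the forecast of 2.05 Å for N3-C4 is 0.06 Å longer than the calculated value. The closed ring has N3-C4 of length 1.53 Å at the end of the path.

How far have the two bonds changed? GFN2-xTB supplied the Wiberg bond orders. Next to the lengths we write a bond order of 0.34 for N3-C4 in the transition state and a bond order of 0.53 for C4-Br6.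

What remains is the energy. The balance of the step is a reaction energy that comes to 0.7 kcal/mol from the first minimum to the last, with the products still together as an ion pair. For the height, we mark a barrier that comes to 29.2 kcal/mol. The blind forecast of 25.0 kcal/mol for the barrier lies 4.2 kcal/mol under the calculated value. The path was followed from a single initial conformer. The potential approximates ωB97M-V in def2-TZVPD. The uphill reaction energy belongs to the gas phase. A polar solvent stabilises the ammonium and bromide ions, and there such a ring closure runs downhill.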